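`F[B-:4](F)([CH2:6][CH:7]=[CH2:5])[N+:3](C1CC1)=[CH2:2]`

How does the allyl group get from boron over to the imine carbon in this adduct, and how high is the barrier on the way?

Let us take it patiently, beginning with the bonds to make and break: C5-C2 forms and C6-B4 breaks, in the reaction `F[B-:4](F)([CH2:6][CH:7]=[CH2:5])[N+:3](C1CC1)=[CH2:2]>>F[B:4](F)[N:3](C1CC1)[CH2:2][CH2:5][CH:7]=[CH2:6]`. As drawn, from left to right, this step is a transfer of the allyl group from boron to the imine carbon within the adduct of an allylborane with an imine, over a ring of six, giving an aminoborane.

Now read the left-hand structure atom by atom. B4 carries two fluorines, the allyl chain through C6, and N3, and it bears the formal negative charge. N3 bears the formal positive charge, holds a ring of three carbons and is double-bonded to C2, a methylene end. In the allyl chain, C6 is singly bonded to C7, and C7 is double-bonded to the terminal carbon C5.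

Then read the right-hand structure against it. C5 is now bonded to C2. C5-C7 drops to a single bond, C7-C6 rises to a double bond, and N3-C2 drops to a single bond. So the carbon that arrives on C2 is C5, the allyl terminus that was never on boron, and C6 ends as the new terminal methylene. B4 stays bonded to N3 and keeps both fluorines, and the formal charges are gone. The reacting atoms B4, N3, C2, C5, C7 and C6 form a ring of six at the transition state, a chair.

Now to the calculation. For every energy from here on, unless something else is named, barriers are counted from the minimum at the reactant end of the path and given in electronic energy, in the gas phase, at B3LYP-D3(BJ)/def2-SVP. And for the bonds, by bond order is meant the Wiberg bond order in the IAO basis, by charge the IAO charge. Along this step, the path runs in one stage.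

Where along that path does the transition state come? The transition state comes at 44% of the stretch of the path in which the bonds change.

How far have the forming and breaking bonds changed at that saddle point? At the transition state the two forming and breaking bonds stand, on average, at 37% of their change in bond order; under 40% counts as early and over 60% as late, so it is early; the per cent of the stretch measures something else, the place on the way.

And how high is the barrier you asked about? The climb to the transition state comes out as a barrier of 6.6 kcal/mol in electronic energy above the minimum at the reactant end of the path at B3LYP-D3(BJ)/def2-SVP in the gas phase. Beside it stands a barrier of 9.7 kcal/mol in electronic energy above the minimum at the reactant end of the path at ωB97M-V/def2-TZVP//B3LYP-D3(BJ)/def2-SVP in the gas phase.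

Now turn to C5-C2 and C6-B4 along the path: at 51% of the stretch of the path in which the bonds change, the electronic energy at B3LYP-D3(BJ)/def2-SVP in the gas phase is 5.8 kcal/mol above the minimum at the reactant end of the path, with C5-C2 at 1.98 Å (bond order 0.57), C6-B4 at 1.87 Å (0.50). Stay with C5-C2 and C6-B4 for the next point: at 98% of that stretch the energy is -16.5 kcal/mol, with C5-C2 at 1.56 Å (bond order 0.96), C6-B4 at 2.52 Å (0.08). The point at 98% of that stretch is not the path's end: its energy stands 8.1 kcal/mol above the minimum at the product end of the path. For the step as a whole, the calculation gives a -24.6 kcal/mol reaction energy in electronic energy between the minima at the two ends of the path at B3LYP-D3(BJ)/def2-SVP in the gas phase.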